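`C=[CH:9][C:2](=O)[O:5][C:6](=O)CN`

Both reactions share one frame. A vinyl group sits on the carbonyl carbon C2, and O5 links C2 to a second carbonyl carbon, C6. Both make the same changes too: C6-C9 forms, C2-C9 breaks, C6-O5 breaks, and C2-O5 rises to a double bond, with C2 and O5 leaving as carbon dioxide. C9 moves from C2 to C6 in the same step, and the reacting atoms C2, O5, C6 and C9 form a ring of four atoms at the transition state.

What differs is the group on C6. The aminomethyl member, `C=[CH:9][C:2](=O)[O:5][C:6](=O)CN`, carries an aminomethyl group there; the amino member, `C=[CH:9][C:2](=O)[O:5][C:6](N)=O`, an amino group. C6 is a reacting atom: the change sits directly on an atom that gains one bond and loses another. Two questions are open. How high is the barrier with each group? And what happens at the transition state around C6?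

Start with the barrier. Unless something else is named, an energy here is an electronic energy at ωB97M-V/def2-TZVP on geometries from B3LYP-D3(BJ)/def2-SVP in the gas phase, and a barrier is counted from the minimum at the reactant end of the path. In the calculation, going from the amino member to the aminomethyl member lowers the barrier in electronic energy above the minimum at the reactant end of the path at ωB97M-V/def2-TZVP//B3LYP-D3(BJ)/def2-SVP in the gas phase by 13.8 kcal/mol, from 70.9 kcal/mol to 57.1 kcal/mol.

Now the transition states. Where does each stand on its path? By bond order is meant the Wiberg bond order in the IAO basis, by charge the IAO charge, at B3LYP-D3(BJ)/def2-SVP. The transition state is central in both members.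

The group stands on C6. The bonds to ask about are C6-O5 and C6-C9, each held against C2-C9, the breaking bond at the other carbonyl carbon. How does C6-O5 stand? At the transition state of the aminomethyl member, C2-C9 is less advanced than C6-O5, and C6-O5 is further along than C2-C9 at the transition state of the amino member. And the new bond C6-C9, in the amino member? At the transition state of the amino member, C2-C9 is less advanced than C6-C9.

How do the members compare over the whole set of bonds, and at C9 and C2? The two members are about the same in the mean share of their change in bond order that the three forming and breaking bonds have made, the charge on C9, the charge on C2 and the synchronicity, all at the transition state.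

What charge sits on C6, the atom that bears the group? The charge on C6 at the transition state of the aminomethyl member, 0.44 e, is more negative than that at the transition state of the amino member, 0.54 e. And on O5, the atom parting from C6? The charge on O5 at the transition state of the amino member, -0.51 e, is more negative than that at the transition state of the aminomethyl member, -0.48 e.

Where does the step end? The aminomethyl member ends in `C=CC(=O)CN` with carbon dioxide, the amino member in `C=CC(N)=O` with carbon dioxide. How do the two ends compare in energy? The reaction energy in electronic energy between the minima at the two ends of the path at ωB97M-V/def2-TZVP//B3LYP-D3(BJ)/def2-SVP in the gas phase for the amino member, -12.2 kcal/mol, and that for the aminomethyl member, -12.3 kcal/mol, are about the same.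

And with the energies taken from the optimisation itself? The aminomethyl member has a barrier of 51.5 kcal/mol in electronic energy above the minimum at the reactant end of the path at B3LYP-D3(BJ)/def2-SVP in the gas phase for the aminomethyl member. The amino member comes to a barrier of 65.3 kcal/mol in electronic energy above the minimum at the reactant end of the path at B3LYP-D3(BJ)/def2-SVP in the gas phase for the amino member.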